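Start with what you can read off the drawing: `O=[C:1]([CH:4]=[N+:2]=[N-:8])[CH2:7]F>>[N:8]#[N:2].O=[C:1]=[CH:4][CH2:7]F`. What sits on the reacting atoms? C1 carries the carbonyl oxygen, C4 carries one hydrogen and the diazo group, and C7 is a methylene carbon bearing fluorine, bound to C1. As drawn, from left to right, this step is a Wolff rearrangement. Which bonds change? C4-N2 breaks, and N2 and N8 leave as dinitrogen, `N#N`. C7-C1 breaks and C7-C4 forms, a shift of the fluoromethyl group from C1 to C4. And what is new in the ketene `O=[C:1]=[CH:4][CH2:7]F`? C1-C4 rises to a double bond, C1 now bears the oxygen and C4 alone, and C4 bears one hydrogen and the fluoromethyl group. Electronic energies in the gas phase, barriers from the reactant at its lowest located minimum; both levels on geometries from B3LYP-D3(BJ)/def2-SVP. This step's barrier is 46.9 kcal/mol at B3LYP-D3(BJ)/def2-SVP and 40.8 kcal/mol at B3LYP-D3(BJ)/def2-TZVP: it moves by -6.1 kcal/mol. The class's own record, 107 steps computed alike: a median move of -5.7 kcal/mol, eight of ten from -6.2 kcal/mol to -4.9 kcal/mol: this step lies inside that span. The barrier at B3LYP-D3(BJ)/def2-SVP with the class's median added came within 0.8 kcal/mol of the barrier at B3LYP-D3(BJ)/def2-TZVP in eight of ten or more of these steps: allow for as much on a next step of the class. If nothing is added, this step's barrier at B3LYP-D3(BJ)/def2-SVP is 6.1 kcal/mol off the one at B3LYP-D3(BJ)/def2-TZVP; the class's median added gives a sum of 41.2 kcal/mol, 0.4 kcal/mol away: within the allowance. The 107 steps counted include this step.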